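`FC(F)[CH2:2]/[CH:7]=[CH:6]\[CH:3]=[CH:1]/[CH:9]=[CH2:5]>>FC(F)/[CH:2]=[CH:7]/[CH:6]=[CH:3]\[CH:1]=[CH:9]/[CH3:5]`

`Fc1ccc([CH2:2]/[CH:7]=[CH:6]\[CH:3]=[CH:1]/[CH:9]=[CH2:5])cc1>>Fc1ccc(/[CH:2]=[CH:7]/[CH:6]=[CH:3]\[CH:1]=[CH:9]/[CH3:5])cc1`

The two reactions shown share their class: either one, taken from left to right as drawn, is a [1,7]-sigmatropic hydrogen shift.

One group is swapped between the two starting materials: the difluoromethyl member carries a difluoromethyl group on C2, and the 4-fluorophenyl member carries a 4-fluorophenyl group on that same carbon. On the left-hand side of each reaction, C2 is a saturated carbon holding H2, a second hydrogen, the group and C7. From C7 an open carbon chain of alternating double and single bonds runs out to the methylene end, C5. On the right-hand side of each reaction, the former H2 stands on C5, which is now a methyl end, and C2 is a double-bond carbon holding the group, its remaining hydrogen and C7. H2-C5 forms and H2-C2 breaks. C2-C7, C6-C3 and C1-C9 each rise to a double bond. C7-C6, C3-C1 and C9-C5 each drop to a single bond. In both members and on both sides, the group is attached directly to C2, one of the atoms whose bonds change. The two fluorines of the difluoromethyl group sit on the carbon bonded to C2. The fluorine of the 4-fluorophenyl group sits on the ring carbon opposite the one bonded to C2.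

Both reaction energies are defined alike: the difference between the reactant and the product, each at its lowest located minimum, with the left-hand side subtracted; reaction energies are ranked with their signs, the more negative being the lower, and not ranked at 1.0 kcal/mol or less apart; the level B3LYP-D3(BJ)/def2-SVP and electronic energy are common to the four reaction energies; the same structures, those optimised in the gas phase, are used in both media. The difluoromethyl member's reaction energy in the gas phase amounts to -0.8 kcal/mol, the 4-fluorophenyl member's to -7.8 kcal/mol; the 4-fluorophenyl member's reaction energy is the lower of the two, by 7.0 kcal/mol. In a conductor-like polarizable continuum model of acetonitrile, -1.3 kcal/mol is computed as the reaction energy of the difluoromethyl member, -8.0 kcal/mol as that of the 4-fluorophenyl member, so that the 4-fluorophenyl member lies 6.7 kcal/mol lower. Run the 4-fluorophenyl member's reaction forwards and the difluoromethyl member's backwards, on paper: the energy of that exchange is the 4-fluorophenyl member's reaction energy less the difluoromethyl member's. The shifts from the gas phase to the conductor-like model of acetonitrile are -0.5 kcal/mol (the difluoromethyl member) and -0.2 kcal/mol (the 4-fluorophenyl member); the difference reads -7.0 kcal/mol in the gas phase and -6.7 kcal/mol in the conductor-like model of acetonitrile and so changes by 0.3 kcal/mol. For this class the count runs over 140 pairs, which draw on 63 reactions: 0.2 kcal/mol is the median size of a difference's change, 0.2 kcal/mol that of a reaction energy's shift; in eight pairs out of ten the change is 0.6 kcal/mol or less; for the 90 pairs that can be ranked in the gas phase, the ranking in the conductor-like model of acetonitrile is the same in 87, reversed in none and too close to call in 3; that count includes this pair. Looking ahead to the next pair of this class, take the difference in the conductor-like model of acetonitrile to be its value in the gas phase: within 0.6 kcal/mol of that value eight times out of ten; the ranking is kept in 87 of 90 ranked pairs; here the difference is no steadier than a single reaction energy, whose median shift is 0.2 kcal/mol against 0.2 kcal/mol; the accuracy of the continuum model is not what these counts test. For this pair the rule is off by 0.3 kcal/mol, a miss within the 0.6 kcal/mol that covers eight pairs in ten; and the 4-fluorophenyl member keeps the lower reaction energy from the gas phase to the conductor-like model of acetonitrile.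

How often such an estimate holds was counted on some computed cases of the class; for further cases it may hold less often.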